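Study notes on the pair: the 3-methoxyphenyl member, `COc1cccc([S@@:3](=[O:1])[S:9][CH3:8])c1>>COc1cccc([S:3][OH:1])c1.[S:9]=[CH2:8]`, and the cyanomethyl member, `N#CC[S@:3]([S:9][CH3:8])=[O:1]>>[CH2:8]=[S:9].N#CC[S:3][OH:1]`.

Taken from left to right as drawn, each of the two reactions is a syn elimination of a thiosulfinate over five centres, giving a thiocarbonyl compound and a sulfenic acid.

One group is swapped between the two structures: the 3-methoxyphenyl member has a 3-methoxyphenyl group on S3 where the cyanomethyl member has a cyanomethyl group. Left-hand side, each member: one molecule, a thiosulfinate in which S3 bears O1 as a double-bonded oxygen and is joined to S9, and S9 carries a methyl carbon, C8, with H8 among its hydrogens. Right-hand side, each member: two separate molecules, the thiocarbonyl compound made of C8 and S9, identical for the pair, and a sulfenic acid holding S3, O1 and H8. For both members, H8-O1 is the new bond. H8-C8 breaks, and S9-S3 breaks. C8-S9 rises to a double bond, and S3-O1 drops to a single bond. The swapped group sits on S3 on both sides, directly on an atom whose bonds change. In the 3-methoxyphenyl member a ring carbon is the attachment to S3, and the methoxy group stands further off, meta on that ring. In the cyanomethyl member a methylene carbon is the attachment to S3, and the cyano group stands one atom further off. On the right-hand side the group belongs to the sulfenic acid.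

Only the medium changes; the reaction energies stay electronic and at B3LYP-D3(BJ)/def2-SVP; lower means further towards the negative; at 1.0 kcal/mol or less apart, two reaction energies are too close to call; either member's reaction energy is a difference between the separate, relaxed molecules of the two sides: right-hand side less left-hand side; the four numbers rest on the structures optimised in the gas phase.

The 3-methoxyphenyl member has a reaction energy of 21.4 kcal/mol in the gas phase, the cyanomethyl member one of 19.6 kcal/mol: a difference of 1.8 kcal/mol, and the cyanomethyl member lies lower.

The reaction energies in a conductor-like polarizable continuum model of toluene are 20.2 kcal/mol (the 3-methoxyphenyl member) and 18.6 kcal/mol (the cyanomethyl member): a difference of 1.6 kcal/mol, and the cyanomethyl member lies lower.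

The cyanomethyl member's reaction energy less the 3-methoxyphenyl member's equals the energy of an exchange on paper, in which the cyanomethyl member's reaction runs forwards and the 3-methoxyphenyl member's backwards.

From the gas phase to the conductor-like model of toluene, -1.2 kcal/mol is the shift of the 3-methoxyphenyl member's reaction energy and -1.0 kcal/mol that of the cyanomethyl member's; with its sign, the difference is -1.8 kcal/mol before and -1.6 kcal/mol after the change, 0.2 kcal/mol apart.

The count for this class covers 82 pairs built from 64 reactions: signs aside, the median is 1.2 kcal/mol for a reaction energy's shift and 0.2 kcal/mol for a difference's change, and 0.6 kcal/mol bounds the change in eight pairs out of ten; for the 65 pairs that can be ranked in the gas phase, the ranking in the conductor-like model of toluene is the same in 62, reversed in none and too close to call in 3; this pair was itself counted for the class.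

For a pair of the class that was not counted, estimate the difference in the conductor-like model of toluene by the one in the gas phase; eight times out of ten the two lie within 0.6 kcal/mol; in 62 of the 65 ranked pairs the lower member stays the same; a difference changes by 0.2 kcal/mol in the median, a reaction energy on its own shifts by 1.2 kcal/mol: at least twice as much; the accuracy of the continuum model is not what these counts test.

For this pair the rule is off by 0.2 kcal/mol, a miss within the 0.6 kcal/mol that covers eight pairs in ten; in the gas phase as in the conductor-like model of toluene, the lower reaction energy belongs to the cyanomethyl member.

How often such an estimate holds was counted on some computed cases of the class; for further cases it may hold less often.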